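`[H]/[N:3]=[CH:5]/[C:9](C)=[CH:2]/N.O[CH3:1]`

The bonds change within a ring of six reacting atoms: C1, C2, C9, C5, N3 and H1. Five of them come from two molecules as heavy atoms, and the sixth, H1, is the hydrogen that is handed over. The one partner is `[H]/[N:3]=[CH:5]/[C:9](C)=[CH:2]/N`, a chain in which the imine nitrogen N3 is doubly bonded to C5, C5 is singly bonded to C9, and C9, which carries a methyl group, is doubly bonded to C2, the carbon that bears the amino group. The other partner is methanol, `O[CH3:1]`, whose carbon C1 holds H1 and the hydroxyl group. The product is `C/[C:9]([CH:2](N)[CH2:1]O)=[CH:5]/[NH2:3]`.

Reading the two sides against each other gives the list of changes. C1-C2 forms and joins the hydroxymethyl carbon to the chain. N3-H1 forms and turns the imine nitrogen into an amino group. C1-H1 breaks. Within the chain, C5-N3 drops to a single bond, C5-C9 rises to a double bond, and C9-C2 drops to a single bond, so the double bond of the product stands in the middle of what was the conjugated chain.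

The drawn structures leave several things open. Does the hydrogen leave C1 while the carbon-carbon bond closes, or do these events come one after the other? Where on the path does the transition state lie? How high is the climb?

Two conventions are needed for what comes next: bond orders are Wiberg bond orders in the IAO basis, and unless something else is named, an energy here is an electronic energy at B3LYP-D3(BJ)/def2-SVP in the gas phase, and a barrier is counted from the complex of the two partners.

The place to look on the reactant side of the path is H1, which stands between the carbon that gives it up and the nitrogen that takes it. In the calculation, at 24% of the stretch of the path in which the bonds change the electronic energy at B3LYP-D3(BJ)/def2-SVP in the gas phase is 32.7 kcal/mol above the complex of the two partners, with C1-C2 at 2.56 Å (bond order 0.11), N3-H1 at 1.41 Å (0.31), C1-H1 at 1.32 Å (0.62).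

Where is the top of the profile? In the computed path the transition state comes at 33% of the stretch of the path in which the bonds change. The climb to it comes out as a barrier of 39.5 kcal/mol in electronic energy above the complex of the two partners at B3LYP-D3(BJ)/def2-SVP in the gas phase. A second energy on the same geometry yields a barrier of 45.9 kcal/mol in electronic energy above the complex of the two partners at ωB97M-V/def2-TZVP//B3LYP-D3(BJ)/def2-SVP in the gas phase.

Beyond the top, the distance to watch is the one between the two carbon atoms, set beside the two bonds of H1. On the product side, at 76% of the stretch of the path in which the bonds change the electronic energy at B3LYP-D3(BJ)/def2-SVP in the gas phase is 24.4 kcal/mol above the complex of the two partners, with C1-C2 at 2.10 Å (bond order 0.70), N3-H1 at 1.01 Å (0.87), C1-H1 at 2.06 Å (0.03).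

What remains is the sequence of the changes. For the transfer of the hydrogen, along the path C1-H1 and N3-H1 change together. For the carbon-carbon bond, along the path C1-H1 changes before C1-C2.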